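`C[Si](C)(C)[C@@H:1]1[C:3](=O)[CH:6]=[C:4]1C(F)F>>C[Si](C)(C)/[CH:1]=[C:4](\C(F)F)[CH:6]=[C:3]=O`

`C[Si](C)(C)[C@@H:1]1[C:3](=O)[CH:6]=[C:4]1OC(F)(F)F>>C[Si](C)(C)/[CH:1]=[C:4](\OC(F)(F)F)[CH:6]=[C:3]=O`

Each of the two reactions drawn here, read from left to right, is an electrocyclic ring opening of a cyclobutenone to a vinylketene.

The difluoromethyl member and the trifluoromethoxy member share their core: a ring of four carbons that carries a ketone and one ring double bond. In both, C3 is the carbonyl carbon, C1 is the ring carbon bearing a hydrogen and a trimethylsilyl group, and C6, bearing a hydrogen, is double-bonded to C4. C1 and C6 are each joined to C3, and C4 is bonded to C1 as well. The bond to watch is C3-C1: it breaks, and that opens the ring. No new bond joins atoms that were apart. The rest is a shift of bonds along the same carbons: C4-C1 rises to a double bond, C6-C4 drops to a single bond, and C3-C6 rises to a double bond. The one change between the members stands on C4. There the difluoromethyl member has a difluoromethyl group, joined through carbon, and the trifluoromethoxy member has a trifluoromethoxy group, joined through oxygen. C4 is an atom of the ring double bond and sits next to C1, one end of the bond that breaks. Each product is an open chain: C1 carries the trimethylsilyl group, C4 keeps the changed group, and C3 ends as the ketene carbon, still holding its oxygen.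

All barriers here are electronic energies in the gas phase; the two barriers have one kind of zero: the reactant at its lowest located minimum; the energies at both levels rest on the geometries optimised at B3LYP-D3(BJ)/def2-SVP; a gap is called only where it is larger than 1.0 kcal/mol.

The difluoromethyl member's barrier stands at 26.1 kcal/mol and the trifluoromethoxy member's at 22.0 kcal/mol at B3LYP/def2-SVP; between the two lies a gap of 4.1 kcal/mol, the trifluoromethoxy member being the lower.

The barriers at B3LYP-D3(BJ)/def2-SVP are 26.1 kcal/mol for the difluoromethyl member and 21.8 kcal/mol for the trifluoromethoxy member; the gap is 4.3 kcal/mol, and the lower barrier is the trifluoromethoxy member's.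

The difluoromethyl member's barrier moves by 0.0 kcal/mol from B3LYP/def2-SVP to B3LYP-D3(BJ)/def2-SVP, the trifluoromethoxy member's by -0.2 kcal/mol; the gap between the two, counted as the trifluoromethoxy member's barrier less the difluoromethyl member's, changes from -4.1 kcal/mol to -4.3 kcal/mol, by 0.2 kcal/mol.

With 350 pairs of 307 reactions of this class counted, barriers move by 0.6 kcal/mol in the median, gaps by 0.3 kcal/mol, each taken without its sign; in eight of ten pairs the gap moves by 0.7 kcal/mol at most; where the gap is called at B3LYP/def2-SVP, in 221 pairs, the order holds at B3LYP-D3(BJ)/def2-SVP in 211, turns in none and is too close to call in 10; this pair is one of those counted.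

Turning to a further pair of the class, the gap at B3LYP-D3(BJ)/def2-SVP is usually found within 0.7 kcal/mol of the gap at B3LYP/def2-SVP; against a gap's 0.3 kcal/mol, a barrier's own median move is 0.6 kcal/mol: twice as much or more; none of these numbers says how accurate either level is.

This pair's own move of the gap, 0.2 kcal/mol, lies within the 0.7 kcal/mol of eight in ten; and the order stands: the lower barrier is the trifluoromethoxy member's at B3LYP/def2-SVP and at B3LYP-D3(BJ)/def2-SVP.

How often such an estimate holds was counted on some computed cases of the class; for further cases it may hold less often.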